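`CC(=O)[N-:3]/[N+:4](C)=[N:6]/C(F)F.Br[C:7]#[CH:2]>>CC(=O)[N:3]1[N:4](C)[N:6](C(F)F)[CH:2]=[C:7]1Br`

`CC(=O)[N-:3]/[N+:4](C)=[N:6]/C(F)F.FC(F)(F)[C:7]#[CH:2]>>CC(=O)[N:3]1[N:4](C)[N:6](C(F)F)[CH:2]=[C:7]1C(F)(F)F`

The two reactions drawn here belong to one class: read from left to right, each is a 1,3-dipolar cycloaddition of an azimine to an alkyne.

The single change between the two drawings is the group on C7: a bromine atom in the bromo member, a trifluoromethyl group in the trifluoromethyl member. Everything else is identical. C7 is a reacting atom, one end of the alkyne, so the changed group sits directly on an atom that takes a new bond. The other alkyne end, C2, carries a hydrogen.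

The azimine is the same molecule in both members, a chain of three nitrogens. N3 carries an acetyl group and the formal negative charge. N4, the middle atom, carries a methyl group and the formal positive charge, and it is double-bonded to N6. N6 carries a difluoromethyl group.

Note for both members: two bonds form, N6-C2 and N3-C7, so the two chain ends of the azimine add across the alkyne. No bond is drawn as breaking outright. N6-N4 drops to a single bond, and C2-C7 goes from triple to double as drawn.

Product in each member: a neutral five-membered ring of N3, N4, N6, C2 and C7, with no formal charges left. The acetyl, methyl and difluoromethyl groups stay on their nitrogens. C2 keeps its hydrogen, and C7 keeps the bromine atom or the trifluoromethyl group, now on a ring double bond.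

The two barriers have the same kind of zero: the separated molecules; every barrier below is an electronic energy in the gas phase; one set of geometries, from B3LYP-D3(BJ)/def2-SVP, serves both levels; a gap is called only where it is larger than 1.0 kcal/mol.

At B3LYP-D3(BJ)/def2-SVP the barrier is 8.7 kcal/mol for the bromo member and 4.8 kcal/mol for the trifluoromethyl member; the trifluoromethyl member's is the lower by 3.9 kcal/mol.

At ωB97M-V/def2-TZVP the calculation gives 15.9 kcal/mol for the bromo member and 12.3 kcal/mol for the trifluoromethyl member: the trifluoromethyl member has the lower barrier, by 3.6 kcal/mol.

Set against B3LYP-D3(BJ)/def2-SVP, ωB97M-V/def2-TZVP moves the bromo member's barrier by +7.2 kcal/mol and the trifluoromethyl member's by +7.5 kcal/mol; the trifluoromethyl member's barrier less the bromo member's makes a gap of -3.9 kcal/mol before the change and of -3.6 kcal/mol after, a move of 0.3 kcal/mol.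

For the 354 pairs counted in this class, which 297 reactions make up, a single barrier moves by a median of 6.0 kcal/mol, the gap of a pair by a median of 0.5 kcal/mol, signs left aside; eight of ten gaps stay within 1.6 kcal/mol; of the 213 pairs whose gap is called at B3LYP-D3(BJ)/def2-SVP, the order at ωB97M-V/def2-TZVP is the same in 187, the reverse in 1 and too close to call in 25; the class's count takes in this pair too.

Should a further pair of this class come up, the gap at B3LYP-D3(BJ)/def2-SVP carries over to ωB97M-V/def2-TZVP as it is, within 1.6 kcal/mol in eight cases of ten; a barrier by itself moves by 6.0 kcal/mol in the median, at least twice as far as a gap (0.5 kcal/mol); these numbers are on the change of level alone, not on how true either level is.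

For this pair the gap's move is 0.3 kcal/mol: within the 1.6 kcal/mol that covers eight cases of ten; the pair's order holds: the trifluoromethyl member has the lower barrier at B3LYP-D3(BJ)/def2-SVP and at ωB97M-V/def2-TZVP.

How often such an estimate holds was counted on some computed cases of the class; for further cases it may hold less often.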